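The forecaster thought of each ketene as a pair of opposites, with an electrophilic central carbon and a nucleophilic terminal carbon. That picture was its starting point for the two molecules on the page.

The step drawn here, read from left to right, is a [2+2] cycloaddition of two ketenes to a 4-alkylidene beta-lactone (the diketene type).

Partner A is `C[C:8](Cl)=[C:3]=O`, which bears C3 and C8, and partner B is `[O:2]=[C:6]=CC(F)(F)F`, which bears O2 and C6. C8 bears a methyl group and a chlorine. The trifluoromethyl group stands on the carbon next to C6. C8-C6 and C3-O2 are the two bonds that form, and they close a ring that also holds C3 and C6.

Which atoms should meet to begin with? The forecaster reasoned that the trifluoromethyl group would make C6 an excellent electrophile and O2 a weak nucleophile. It thought that the methyl group and the chlorine would make C8 the more electron-rich terminal centre. The forecaster concluded that the attack of C8 on C6 would be the leading event. It expected the closure through C3 and O2 to trail behind that attack.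

What would that mean for the geometry of the transition state? The forecaster expected the forming C8-C6 bond to be advanced there and the C3-O2 distance to be long, with that bond barely begun. It concluded that such a structure, with ketene units still nearly linear, would lie on the early side of the path.

And the height of the barrier? The forecaster argued that the strong activation of C6 should ease the climb. It also reasoned that two neutral closed-shell molecules would have to give up translational and rotational freedom, and that a zwitterion-like geometry would cost energy. The forecaster concluded that these opposing pulls would fix the barrier.

Now to the energies, where barriers are counted from the separated molecules; unless something else is named they are given in electronic energy, in the gas phase, at ωB97M-V/def2-TZVP//B3LYP-D3(BJ)/def2-SVP. The calculation gives a 14.8 kcal/mol barrier in electronic energy above the separated molecules at ωB97M-V/def2-TZVP//B3LYP-D3(BJ)/def2-SVP in the gas phase. The blind forecast of 24.0 kcal/mol for the barrier in electronic energy above the separated molecules at ωB97M-V/def2-TZVP//B3LYP-D3(BJ)/def2-SVP in the gas phase came out 9.2 kcal/mol too high. The balance of the whole step stands at a reaction energy of -32.3 kcal/mol in electronic energy between the separate, relaxed molecules of the two sides at ωB97M-V/def2-TZVP//B3LYP-D3(BJ)/def2-SVP in the gas phase.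

What kind of path connects the two ends? The saddle point has a single imaginary frequency of 318i cm-1, and the path has a single stage.

Which orbital pairing of the two ketenes lies closer? On one side stand the HOMO of partner A at -6.2 eV at B3LYP-D3(BJ)/def2-SVP and the LUMO of partner B at -2.0 eV at B3LYP-D3(BJ)/def2-SVP. On the other stand the HOMO of partner B at -7.6 eV at B3LYP-D3(BJ)/def2-SVP and the LUMO of partner A at -1.9 eV at B3LYP-D3(BJ)/def2-SVP. The gap from the HOMO of partner B to the LUMO of partner A at B3LYP-D3(BJ)/def2-SVP, 5.7 eV, is larger than the gap from the HOMO of partner A to the LUMO of partner B at B3LYP-D3(BJ)/def2-SVP, 4.2 eV.

How long are the two new bonds at the saddle point? The optimised structure has C8-C6 measuring 1.76 Å at the transition state. The forecast of 2.05 Å for C8-C6 came out 0.29 Å too long. The ring-closing contact appears with C3-O2 measuring 2.51 Å. The forecast of 2.45 Å for C3-O2 came out 0.06 Å too short, which counts as a hit. The finished ring then shows C8-C6 measuring 1.52 Å at the product end of the path and C3-O2 measuring 1.40 Å.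

How far has the bonding itself come? For this question, the charges are IAO charges and the bond orders are of Wiberg's kind, in the IAO basis, at B3LYP-D3(BJ)/def2-SVP. The two new bonds carry a bond order of 0.59 for C8-C6 at the transition state and a bond order of 0.10 for C3-O2. Inside the two ketene units the computed structure has a bond order of 1.21 for C8-C3 and a bond order of 1.57 for C6-O2.

The charges on the atoms come next. The path starts with C8 with a charge of -0.20 e at the reactant end of the path and reaches C8 with a charge of -0.06 e at the transition state. At the oxygen it starts with O2 with a charge of -0.25 e at the reactant end of the path and reaches O2 with a charge of -0.48 e at the transition state.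

Where on the path does the saddle point stand? C8-C6 has covered 61% of the way to its product bond order, and C3-O2 has covered 10% of the way to its product bond order. On average the two forming bonds stand at 35% of their change in bond order. The blind forecast that the transition state would be early holds: this is an early transition state.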